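`C[C:9](=[O:10])[CH:8]=[C:3]=[O:4].C[Si](C)(C)C[CH:6]=[O:2]`

Notes for later, straight from the drawing, where a methyl group sits on the ketone carbon C9 and a trimethylsilylmethyl group on the aldehyde carbon C6: `C[C:9](=[O:10])[CH:8]=[C:3]=[O:4].C[Si](C)(C)C[CH:6]=[O:2]>>C[Si](C)(C)C[C@H:6]1[O:10][C:9](C)=[CH:8][C:3](=[O:4])[O:2]1`. As drawn, from left to right, this step is a [4+2] cycloaddition of an alpha-oxoketene with a carbonyl compound to a 1,3-dioxin-4-one. The left side holds two molecules. The first is a ketene with an acetyl group on C8; its ketone oxygen is O10 and its ketene carbon is C3. The second is an aldehyde whose carbonyl is made up of C6 and O2, and its silicon stands one carbon away from C6. The right side holds one molecule, a ring of six atoms. Two bonds are new there: O10-C6 joins the ketone oxygen of the first molecule to the aldehyde carbon, and C3-O2 joins the aldehyde oxygen to the ketene carbon. No atom pair comes apart; what is gone are three double bonds. O10-C9 drops to a single bond. C8-C3 drops to a single bond. C6-O2 drops to a single bond. C9-C8 rises to a double bond. C6 bears both ring oxygens, O2 and O10, and is a stereocentre on the right side, drawn in one configuration. C3 is the carbonyl carbon of a cyclic ester there, with O4 as its carbonyl oxygen. Everything here is at B3LYP-D3(BJ)/def2-SVP in the gas phase, the geometries and harmonic frequencies too; in this class two molecules become one; a reaction energy here is the product side's energy less the reactant side's, taken between the separate, relaxed molecules of the two sides; free energies are for ideal gases at 298.15 K, each species at 1 atm. This step's reaction energy: -33.5 kcal/mol in electronic energy, -13.2 kcal/mol in free energy; the correction is +20.3 kcal/mol. By itself the entropy term is +16.3 kcal/mol: of two molecules' translation and rotation only one molecule's is left in the product; zero-point energy and thermal enthalpy make up the other +4.0 kcal/mol of the correction. Over 22,021 computed steps of every class in which two molecules become one (up to 28 non-hydrogen atoms), the corrections centre on a median of +18.1 kcal/mol, with four in five between +16.1 kcal/mol and +19.7 kcal/mol; where no class is known, add 18.1 kcal/mol to the electronic reaction energy and keep a margin of 2.0 kcal/mol. That margin comes from the classes counted, most of them cycloadditions, and does not hold for every class: many steps that join two molecules add only about 15 kcal/mol. Narrowed to this class (473 counted steps) the median correction is +19.7 kcal/mol and four in five fall between +18.8 kcal/mol and +20.5 kcal/mol; this step lies inside that range. The reaction energy in free energy of a further step of this class is estimated by its electronic reaction energy plus 19.7 kcal/mol, the margin being 0.9 kcal/mol, as far as that range reaches from the median; what the margin covers is the correction's spread, not the error of a reaction energy. This step by the coarser rule: -15.4 kcal/mol, against -13.2 kcal/mol from the calculation, a gap of 2.2 kcal/mol, outside that rule's margin of 2.0 kcal/mol. Worked with the class's median, -33.5 kcal/mol plus 19.7 kcal/mol comes to -13.8 kcal/mol, 0.6 kcal/mol from the computed -13.2 kcal/mol, inside the class's margin of 0.9 kcal/mol; on this step the class's rule is the closer of the two.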